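In `C/[N:1]=[N+:4](\C)[N-:8]c1ccccc1` a methyl group sits on N1, a second methyl group sits on the central N4, and a phenyl ring sits on N8; N4 bears the formal positive charge and N8 the formal negative charge. In `Cl[C:3]#[CH:2]` a chlorine atom sits on C3 and a hydrogen atom sits on C2. The product is `C[N:1]1[N:4](C)[N:8](c2ccccc2)[CH:2]=[C:3]1Cl`, which contains a five-membered ring. Two new bonds close this ring: N1-C3 and N8-C2. N1-N4, drawn double on the left, drops to a single bond. C3-C2 is drawn triple on the left and double on the right. The ring carbon bearing chlorine is bonded to N1, and the ring carbon bearing hydrogen is bonded to N8. As drawn, from left to right, this step is a 1,3-dipolar cycloaddition of an azimine to an alkyne.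

How high is the barrier of this step? What becomes of that number when the kind of energy changes, and when the count starts from another point? What follows is electronic energy at ωB97M-V/def2-TZVP on geometries from B3LYP-D3(BJ)/def2-SVP in the gas phase wherever nothing else is named, with each barrier counted from the separated molecules. The saddle point then lies at a barrier of 15.2 kcal/mol in electronic energy above the separated molecules at ωB97M-V/def2-TZVP//B3LYP-D3(BJ)/def2-SVP in the gas phase. With the zero-point term, the calculation has a barrier of 15.8 kcal/mol in electronic energy with zero-point energy above the separated molecules at ωB97M-V/def2-TZVP//B3LYP-D3(BJ)/def2-SVP in the gas phase. The enthalpy scale shows a barrier of 15.3 kcal/mol in enthalpy above the separated molecules at ωB97M-V/def2-TZVP//B3LYP-D3(BJ)/def2-SVP in the gas phase. Free energy brings a barrier of 27.1 kcal/mol in free energy (harmonic, 1 atm) above the separated molecules at ωB97M-V/def2-TZVP//B3LYP-D3(BJ)/def2-SVP in the gas phase. The treatment of the low modes leads to a barrier of 27.5 kcal/mol in free energy (low modes after Grimme, 1 atm) above the separated molecules at ωB97M-V/def2-TZVP//B3LYP-D3(BJ)/def2-SVP in the gas phase. The standard state of the free energy of a dissolved species is the fixed concentration at which that species is taken to be present, and it takes the place of the fixed pressure of a gas. On this footing the harmonic treatment has a barrier of 25.2 kcal/mol in free energy (harmonic, 1 M) above the separated molecules at ωB97M-V/def2-TZVP//B3LYP-D3(BJ)/def2-SVP in the gas phase. The low-mode treatment comes to a barrier of 25.6 kcal/mol in free energy (low modes after Grimme, 1 M) above the separated molecules at ωB97M-V/def2-TZVP//B3LYP-D3(BJ)/def2-SVP in the gas phase.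

From where is the climb counted? A second starting point gives the saddle point a barrier of 19.9 kcal/mol in electronic energy above the complex of the two partners at ωB97M-V/def2-TZVP//B3LYP-D3(BJ)/def2-SVP in the gas phase. The free energy from the same start shows a barrier of 22.8 kcal/mol in free energy (harmonic, 1 M) above the complex of the two partners at ωB97M-V/def2-TZVP//B3LYP-D3(BJ)/def2-SVP in the gas phase.

The step has a -51.1 kcal/mol reaction energy in electronic energy between the minima at the two ends of the path at ωB97M-V/def2-TZVP//B3LYP-D3(BJ)/def2-SVP in the gas phase. The path shows a -48.1 kcal/mol reaction energy in electronic energy between the minima at the two ends of the path at B3LYP-D3(BJ)/def2-SVP in the gas phase.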